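The bonds to be made and broken can be read from the reaction as drawn, `C[C:1]1=[CH:8][CH:2]=[CH:4]C1.c1coc(C[CH:3]=[O:7])n1>>C[C@:1]12C[C@H:4]([CH:2]=[CH:8]1)[O:7][C@@H:3]2Cc1ncco1`. Two bonds form: C1-C3 joins the ring carbon that bears the methyl group to the aldehyde carbon, and C4-O7 joins the other end of the diene unit to the aldehyde oxygen. C3-O7 drops to a single bond. In the diene unit, C1-C8 and C2-C4 each drop to a single bond, and C8-C2 rises to a double bond. As drawn, from left to right, this step is a hetero-Diels-Alder reaction of a diene with a heterodienophile. The product is a bridged bicycle with C1 and C4 as its bridgeheads. The methylene carbon of the original five-membered ring links them directly, C8 and C2 form a two-atom bridge, and C3 and O7 form another. The methyl group stays on C1, and the side chain carrying the oxazole ring stays on C3.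

The saddle point and the minima on both sides were optimised at B3LYP-D3(BJ)/def2-SVP in the gas phase. At the saddle point the reacting atoms form a ring of six atoms, and the shape is endo. Every other level enters as a single point on those structures. How high is the barrier at the level of the optimisation? What does each of the other levels give? How wide is the step from the level of the optimisation to each of them?

Unless something else is named, an energy here is an electronic energy at B3LYP-D3(BJ)/def2-SVP in the gas phase and a barrier is counted from the separated molecules. The optimised structures give a 12.8 kcal/mol barrier at B3LYP-D3(BJ)/def2-SVP in the gas phase, in electronic energy, above the separated molecules. The first single point yields a 14.8 kcal/mol barrier at M06-2X/6-311+G(d,p)//B3LYP-D3(BJ)/def2-SVP in the gas phase, in electronic energy, above the separated molecules. The second yields a 12.8 kcal/mol barrier at PBE0-D3(BJ)/def2-TZVP//B3LYP-D3(BJ)/def2-SVP in the gas phase, in electronic energy, above the separated molecules. The third yields an 18.3 kcal/mol barrier at ωB97X-D/def2-TZVP//B3LYP-D3(BJ)/def2-SVP in the gas phase, in electronic energy, above the separated molecules.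

The same levels also price the whole step, from the two starting molecules to the bicycle. The optimised minima give a -11.7 kcal/mol reaction energy at B3LYP-D3(BJ)/def2-SVP in the gas phase, in electronic energy, between the separate, relaxed molecules of the two sides. The first single point yields a -15.1 kcal/mol reaction energy at M06-2X/6-311+G(d,p)//B3LYP-D3(BJ)/def2-SVP in the gas phase, in electronic energy, between the separate, relaxed molecules of the two sides. The second yields a -15.4 kcal/mol reaction energy at PBE0-D3(BJ)/def2-TZVP//B3LYP-D3(BJ)/def2-SVP in the gas phase, in electronic energy, between the separate, relaxed molecules of the two sides. The third yields a -11.6 kcal/mol reaction energy at ωB97X-D/def2-TZVP//B3LYP-D3(BJ)/def2-SVP in the gas phase, in electronic energy, between the separate, relaxed molecules of the two sides.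

What remains is the barrier at each single point, set against the level of the optimisation. Taking the levels in the same order, going from B3LYP-D3(BJ)/def2-SVP to M06-2X/6-311+G(d,p)//B3LYP-D3(BJ)/def2-SVP, in electronic energy in the gas phase, raises the barrier, counted from the separated molecules, by 2.0 kcal/mol. Next, going from B3LYP-D3(BJ)/def2-SVP to PBE0-D3(BJ)/def2-TZVP//B3LYP-D3(BJ)/def2-SVP, in electronic energy in the gas phase, moves the barrier, counted from the separated molecules, by 0.0 kcal/mol: the two values count as about the same. Finally, going from B3LYP-D3(BJ)/def2-SVP to ωB97X-D/def2-TZVP//B3LYP-D3(BJ)/def2-SVP, in electronic energy in the gas phase, raises the barrier, counted from the separated molecules, by 5.5 kcal/mol.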